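Study notes, one step. The forecaster saw the structures, the bonds that change and what was asked, and it saw no number of the calculation. The reaction as drawn: `[c:5]1(ncccc1/C=C/S(c1ccc(cc1)Cl)(=O)=O)[Cl:3].c1ccc[n-:2]1>>c1cc[n:2](-[c:5]2ncccc2/C=C/S(=O)(=O)c2ccc(cc2)Cl)c1.[Cl-:3]`. As drawn, the step is an attack of an anionic nucleophile at a halogen-bearing aromatic carbon. In the substrate C5 is a carbon of the six-membered pyridine ring, bonded to the ring nitrogen and to Cl3. The ring carbon next to C5 carries the alkene, and the other alkene carbon is bonded to the sulfonyl sulfur. That sulfur also bears the chlorophenyl ring. The pyrrolide carries its negative charge on N2. Across the arrow C5-N2 forms and C5-Cl3 breaks, and chloride is the second product.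

The forecaster reasoned that C5 was activated twice: by the adjacent ring nitrogen and by the sulfonyl group through the alkene. It thought chloride would be a good leaving group. The forecaster thought pyrrolide would be a soft nucleophile and mistakenly took it to be weakly basic, though it is a fairly strong base. It expected the attack to disturb the pyridine ring. The forecaster concluded that these points should balance into one figure for the barrier. The forecaster pictured a geometry with bond formation somewhat advanced. It reasoned that C5 should turn tetrahedral-like before chloride could leave. It expected C5-N2 to be well developed at the saddle point. It expected C5-Cl3 to be stretched by a moderate amount, with chloride partly departed.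

Now the calculation. OrbMol v2 (a neural network potential) gave coordinates and energies. Values are gas-phase free energy (1 atm, 298 K, low modes treated after Grimme), measured from the partners' complex. Overall the calculation gives a -35.9 kcal/mol reaction energy between the path's two minima, with the products together as one complex. How high is the saddle point? It gives the step a barrier of 8.2 kcal/mol. The blind guess of 12.0 kcal/mol for the barrier ended up 3.8 kcal/mol too high. The barrier is counted from one arrangement and conformer of the partners, and a lower one may exist.

On to the geometry. GFN2-xTB provided charges and Wiberg bond orders. How far have the two bonds come at the transition state? The two changing bonds show a bond order of 0.35 for C5-N2 in the transition state and a bond order of 0.92 for C5-Cl3. Now the lengths, the new bond to N2 taken up here. The new bond shows C5-N2 measuring 1.41 Å at the product end. Next comes C5-N2 measuring 2.08 Å at the saddle point. The forecast of 1.85 Å for C5-N2 lay 0.23 Å too short. On the other side, the bond to Cl3 shows C5-Cl3 measuring 1.74 Å at the start of the path. Beside that stands C5-Cl3 measuring 1.78 Å at the saddle. The guess of 2.05 Å for C5-Cl3 proved 0.27 Å too long. The potential imitates ωB97M-V with def2-TZVPD. To agree with DFT on steps of this kind, the energy of the saddle point was lowered by three tenths of a kcal/mol.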